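Reaction as drawn: `O=[N+]([O-])c1ccc([C:5]#[N+:7][CH2-:9])cc1.FC(F)[C:1]#[CH:4]>>O=[N+]([O-])c1ccc([C:5]2=[N:7][CH2:9][CH:4]=[C:1]2C(F)F)cc1`. In `[CH2-:9][N+:7]#[C:5]c1ccc([N+](=O)[O-])cc1`, C5 carries an aryl ring with a nitro group on it, N7 sits between C5 and C9, and C9 is a bare methylene end with the formal negative charge. On the alkyne side, C4 bears only hydrogen and C1 bears the group that varies. C5-C1 and C9-C4 form, and the product has a ring of five atoms.

The one change: difluoromethyl in `[CH:4]#[C:1]C(F)F`, 3-furyl in `[CH:4]#[C:1]c1ccoc1`. The change sits on C1 itself, an atom that gains a bond.

The forecaster reasoned that the nucleophilic end C9 would donate into the empty orbital of the alkyne. The difluoromethyl group should pull that orbital down and should stabilise negative charge arriving at C1. The 3-furyl ring would act as a donor and would push that level up. Twisting the ring out of conjugation should add a further cost. The forecaster concluded that the difluoromethyl member would have the lower barrier. The forecaster guessed a definite size for the gap as well.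

Convention first: barriers are counted from the separated molecules; unless something else is named they are given in electronic energy, in the gas phase, at ωB97M-V/def2-TZVP//B3LYP-D3(BJ)/def2-SVP. On the two barriers, the blind forecast that the difluoromethyl member would have the lower barrier holds: the barrier in electronic energy above the separated molecules at ωB97M-V/def2-TZVP//B3LYP-D3(BJ)/def2-SVP in the gas phase for the difluoromethyl member, 2.7 kcal/mol, is lower than that for the 3-furyl member, 8.4 kcal/mol. The blind forecast of 2.5 kcal/mol for the gap by which the difluoromethyl member would lie below the other, both barriers taken in electronic energy above the separated molecules at ωB97M-V/def2-TZVP//B3LYP-D3(BJ)/def2-SVP in the gas phase, came out 3.2 kcal/mol too small. Going from one member to the other, the barrier in electronic energy above the separated molecules at ωB97M-V/def2-TZVP//B3LYP-D3(BJ)/def2-SVP in the gas phase of the 3-furyl member lies 5.7 kcal/mol above that of the difluoromethyl member.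

Now the two saddle points. Charges are IAO charges and bond orders are Wiberg bond orders in the IAO basis, at B3LYP-D3(BJ)/def2-SVP. The group stands on C1. The bond to ask about next is C5-C1: C5-C1 at the transition state of the difluoromethyl member, 2.48 Å, is shorter than that bond at the transition state of the 3-furyl member, 2.58 Å. Then the far end of the ring, C9-C4: C9-C4 at the transition state of the 3-furyl member, 2.35 Å, is shorter than that bond at the transition state of the difluoromethyl member, 2.46 Å.

Each member on its own. For difluoromethyl, C5-C1 at the transition state of the difluoromethyl member, 2.48 Å, and C9-C4, 2.46 Å, are about the same, and C9-C4 and C5-C1 are about equally far along at the transition state of the difluoromethyl member. For 3-furyl, C9-C4 at the transition state of the 3-furyl member, 2.35 Å, is shorter than C5-C1, 2.58 Å. On position along the path, the transition state is early in both members.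

Now the charges on the reacting carbons. The charge on C1 at the transition state of the 3-furyl member, -0.06 e, is more positive than that at the transition state of the difluoromethyl member, -0.09 e. Its partner across the forming bond is C5, where the charge on C5 at the transition state of the difluoromethyl member, 0.03 e, is more negative than that at the transition state of the 3-furyl member, 0.12 e. At the methylene end, the charge on C9 at the transition state of the difluoromethyl member, -0.22 e, and that at the transition state of the 3-furyl member, -0.24 e, are about the same.

The step ends with the ring closed, and the reaction energy in electronic energy between the separate, relaxed molecules of the two sides at ωB97M-V/def2-TZVP//B3LYP-D3(BJ)/def2-SVP in the gas phase for the 3-furyl member, -96.7 kcal/mol, is higher than that for the difluoromethyl member, -101.0 kcal/mol. One more pair of barriers: the barrier in electronic energy above the separated molecules at B3LYP-D3(BJ)/def2-SVP in the gas phase for the difluoromethyl member, -0.5 kcal/mol, is lower than that for the 3-furyl member, 3.2 kcal/mol.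

Does the C9-C4 distance at the transition state go along with the barrier?

In this pair the lower barrier in electronic energy above the separated molecules at ωB97M-V/def2-TZVP//B3LYP-D3(BJ)/def2-SVP in the gas phase goes with the longer C9-C4 distance at the transition state.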